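Question: for the loss of dihydrogen from `[CH3:4][C@@H:9]1C(=O)N[C@@H:8]1[CH3:3]`, describe how the bonds change along the path and how high the barrier is.

The reacting atoms form a ring of six: H4, C4, C9, C8, C3 and H3. With labels the reactant is `O=C1N[C@H:8]([CH3:3])[C@@H:9]1[CH3:4]`. C8 and C9 are neighbours in the four-membered ring, which also holds the nitrogen and the carbonyl carbon. Each of the two carries a methyl group, C3 on C8 and C4 on C9. H3 is one hydrogen of the methyl group at C3, and H4 is one hydrogen of the methyl group at C4.

The whole reaction is `O=C1N[C@H:8]([CH3:3])[C@@H:9]1[CH3:4]>>[O-][C+](N[CH:8]=[CH2:3])[CH:9]=[CH2:4].[H][H]`. Reading the drawn structures, four bonds are made or lost. C3-H3 breaks. C4-H4 breaks. The ring bond C8-C9 breaks, so the four-membered ring opens into a chain. H3-H4 forms, and the two hydrogens leave as `[H][H]`. In the other product, `[CH2:3]=[CH:8]N[C+]([O-])[CH:9]=[CH2:4]`, C3-C8 rises to a double bond, and C9-C4 rises to a double bond as well, while C=O is drawn as a charge-separated single bond, a resonance form of the carbonyl group. The nitrogen and the carbonyl carbon stay joined, and each now bears a vinyl group.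

Three things are open. Where do the atoms of the six-membered ring stand near the two ends of the path? Do the two bonds from carbon to hydrogen change jointly or in turn? How high is the top of the path?

Two conventions come ahead of the numbers. On the bonds, by bond order is meant the Wiberg bond order in the IAO basis. On the energies, barriers are counted from the minimum at the reactant end of the path; unless something else is named they are given in electronic energy, in the gas phase, at B3LYP-D3(BJ)/def2-SVP.

Near the reactant end, look at the distance between the two hydrogens and at the length of the ring bond. The calculation gives that at 6% of the stretch of the path in which the bonds change the electronic energy at B3LYP-D3(BJ)/def2-SVP in the gas phase is 34.9 kcal/mol above the minimum at the reactant end of the path, with H3-H4 at 1.60 Å (bond order 0.02), C3-H3 at 1.11 Å (0.92), C8-C9 at 2.07 Å (0.84), C4-H4 at 1.11 Å (0.92).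

Next, look at the two methyl groups, which are placed alike on the two sides of the ring bond. As for their sequence, the calculation gives that along the path C4-H4 and C3-H3 change together.

Where is the top of the path? In the calculation the transition state comes at 54% of the stretch of the path in which the bonds change. There the calculation gives a barrier of 77.0 kcal/mol in electronic energy above the minimum at the reactant end of the path at B3LYP-D3(BJ)/def2-SVP in the gas phase. With the energy taken again on the same geometry, the calculation gives a barrier of 85.1 kcal/mol in electronic energy above the minimum at the reactant end of the path at ωB97M-V/def2-TZVP//B3LYP-D3(BJ)/def2-SVP in the gas phase.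

What remains is the product end. The things to look at there are the length of the bond between the two hydrogens, their distances from C3 and C4, and the gap between C8 and C9. The calculation gives that at 97% of the stretch of the path in which the bonds change the electronic energy at B3LYP-D3(BJ)/def2-SVP in the gas phase is 63.4 kcal/mol above the minimum at the reactant end of the path, with H3-H4 at 0.76 Å (bond order 0.92), C3-H3 at 2.04 Å (0.04), C8-C9 at 2.44 Å (0.05), C4-H4 at 2.01 Å (0.05).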